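Two groups catch my eye at the reacting atoms in `C1CC1[C:9](=[CH2:3])/[CH:5]=[CH:7]\[CH3:2]>>C1CC1/[C:9]([CH3:3])=[CH:5]/[CH:7]=[CH2:2]`: a cyclopropyl ring on C9 and a methyl group, C2, at the other end of the diene. The step drawn here, read from left to right, is a [1,5]-sigmatropic hydrogen shift.

Take the reactant along its chain. C3 is a bare methylene end, doubly bonded to C9. C9 carries the three-membered ring, attached through one ring carbon, and bears no hydrogen. C9 is singly bonded to C5. C5 and C7 each carry one hydrogen and share the second double bond, and C7 is singly bonded to the methyl carbon C2. That makes a conjugated diene running C3, C9, C5, C7, with C2 hanging on its end. The double bond between C5 and C7 is drawn cis, with C9 and C2 on the same side. C2 has three hydrogens, and H2 is the one that moves. The cyclopropyl ring plays no part in the drawn changes: none of its bonds is altered from one side of the arrow to the other.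

The five-carbon chain has C2 and C3 as its two terminal carbons, and H2 changes from one to the other: the H2-C2 bond breaks and the H2-C3 bond forms. All four bonds along the chain change their order in turn. C9-C3 drops to a single bond, C5-C9 rises to a double bond, C7-C5 drops to a single bond, and C2-C7 rises to a double bond. No carbon-carbon bond forms or breaks outright.

The product is a different diene. C3 is now a methyl group on C9, and C2 is now a methylene end with two hydrogens. The new double bond between C5 and C9 is drawn with the cyclopropyl ring and C7 on opposite sides.

In this class one molecule passes through the saddle point; level, geometries and harmonic frequencies: B3LYP-D3(BJ)/def2-SVP; an ideal gas, 298.15 K, 1 atm; barriers count from the reactant at its lowest located minimum. A Gibbs free energy of activation adds to the electronic barrier the changes in zero-point energy, thermal enthalpy and, times minus the temperature, entropy. The barrier goes from 32.5 kcal/mol in electronic energy to 30.8 kcal/mol in free energy: by -1.7 kcal/mol. Over 610 counted reactions of the class: a median of -1.9 kcal/mol, -2.9 kcal/mol to -1.1 kcal/mol for four in five; here it lies inside that range. A margin of 1.0 kcal/mol around the electronic barrier less 1.9 kcal/mol took in at least four in five of these reactions: keep it for a further reaction. Here: 30.6 kcal/mol with the median correction, 30.8 kcal/mol by the calculation: 0.2 kcal/mol apart, inside the margin.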